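Which reaction is drawn here? The two sides read `FC(F)(F)[C:7]#[N+:4][O-:8].N#CC[N:5]=[CH2:9]>>N#CC[N:5]1[C:7](C(F)(F)F)=[N:4][O:8][CH2:9]1`.

As drawn, from left to right, this step is a 1,3-dipolar cycloaddition of a nitrile oxide to an imine.

Which groups sit at the reacting atoms? In the nitrile oxide, C7 carries a trifluoromethyl group and is triple-bonded to N4, which bears the formal positive charge and is joined to O8, the atom with the formal negative charge. In the imine, N5 carries a cyanomethyl group and is double-bonded to C9, a methylene end with two hydrogens.

Which new bonds appear? Two bonds form: C7-N5 joins the carbon of the nitrile oxide to the imine nitrogen, and O8-C9 joins its oxygen to the methylene end.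

Which drawn bonds change order? N5-C9 drops to a single bond. C7-N4 is triple on the left and double on the right.

What does the product look like? It is a neutral five-membered ring in which N5 stands between C7 and C9, and N4 stands between C7 and O8.

No structure was relaxed in a solvent model: each such model acts on the gas-phase geometries as they are; the zero of every barrier is the separated molecules; the level is B3LYP-D3(BJ)/def2-SVP throughout, and the kind of energy is electronic.

This step's barrier is 6.5 kcal/mol in the gas phase and 6.7 kcal/mol in a conductor-like polarizable continuum model of acetonitrile, and the shift is +0.2 kcal/mol.

Across the 73 steps counted in this class, the barrier shifts by a median of +2.2 kcal/mol, in eight of ten steps by +0.6 kcal/mol to +3.2 kcal/mol; this step belongs to those counted and lies below that span.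

Turning to a further step of this class, add 2.2 kcal/mol to the value in the gas phase, and the result estimates that step's barrier in the conductor-like model of acetonitrile; the margin on that is 1.6 kcal/mol, the span's greatest distance from the median; the margin tells how well the one medium's barrier can stand in for the other's, nothing on the continuum model's accuracy; more than half of the median shift is margin here (1.6 kcal/mol of 2.2 kcal/mol): the direction carries to a further step, the size much less so.

Carried out on this step, the rule gives 6.5 kcal/mol plus 2.2 kcal/mol, that is 8.7 kcal/mol, beside 6.7 kcal/mol computed in the conductor-like model of acetonitrile, so that 2.0 kcal/mol lies between the two, outside the margin; without the 2.2 kcal/mol of the rule the gap is 0.2 kcal/mol, the smaller of the two: here the 2.2 kcal/mol takes the estimate further off.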